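I start with the drawing. The reactant is `C[N:7]1[CH2:1][C@:3](C)(c2ccccc2F)[C:6]1=O`. I walk round its ring: N7, C1, C3, C6, and back to N7. That makes four ring atoms. N7 carries a methyl group. C1 is a methylene carbon, with two hydrogens and no other group. C3 is quaternary: beside its two ring bonds it carries a methyl group and an ortho-fluorophenyl group. Those four different neighbours make C3 a stereocentre. C6 is the carbonyl carbon, bonded to N7 and to C3. So the ring holds an amide linkage between N7 and C6, with the methylene on the nitrogen side and the substituted carbon on the carbonyl side.

Now the step itself: `C[N:7]1[CH2:1][C@:3](C)(c2ccccc2F)[C:6]1=O>>C[N:7]=[C:6]=O.C[C:3](c1ccccc1F)=[CH2:1]`.

As drawn, from left to right, this step is a [2+2] cycloreversion of a beta-lactam to an alkene and an isocyanate.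

I read the changes off the two sides. C3-C6 breaks. C1-N7 breaks. These two bonds share no atom, and they are opposite edges of the ring. The ring is gone on the right-hand side. N7 and C6 end up in `C[N:7]=[C:6]=O`, with the methyl group still on N7 and the oxygen still on C6. N7-C6 rises to a double bond there. C1 and C3 end up in `[CH2:1]=[C:3](C)c1ccccc1F`, with the methyl and the aryl group still on C3. C3-C1 rises to a double bond there. Two things are open, the height of the path and the place of its transition state. I take each one when I reach it.

Here the level is B3LYP-D3(BJ)/def2-SVP in the gas phase, energies are told in electronic energy and a barrier is measured from the minimum at the reactant end of the path, save where something else is named. Also, by bond order is meant the Wiberg bond order in the IAO basis.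

Now I walk the path from the reactant end. The bonds to watch are C3-C6 and C1-N7. Once 25% of the stretch of the path in which the bonds change lies behind, the electronic energy at B3LYP-D3(BJ)/def2-SVP in the gas phase has come to 39.0 kcal/mol above the minimum at the reactant end of the path; C3-C6 measures 1.60 Å (bond order 0.83), C1-N7 measures 1.90 Å (0.77).

Where does the transition state lie? The transition state is reached at 64% of the stretch of the path in which the bonds change. How high is that point? The climb comes out as a barrier of 59.5 kcal/mol in electronic energy above the minimum at the reactant end of the path at B3LYP-D3(BJ)/def2-SVP in the gas phase, and right beside it stands a barrier of 61.6 kcal/mol in electronic energy above the minimum at the reactant end of the path at ωB97M-V/def2-TZVP//B3LYP-D3(BJ)/def2-SVP in the gas phase. How far have the two breaking bonds changed there? At the transition state the two breaking bonds stand, on average, at 65% of their change in bond order; under 40% counts as early and over 60% as late, so it is late; the per cent of the stretch measures something else, the place on the way. Along the path the bonds change in one stage.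

I turn to C3-C6 and C1-N7 on the other side of the transition state. Once 98% of the stretch of the path in which the bonds change lies behind, the electronic energy at B3LYP-D3(BJ)/def2-SVP in the gas phase has come to 45.2 kcal/mol above the minimum at the reactant end of the path; C3-C6 measures 2.33 Å (bond order 0.08), C1-N7 measures 2.40 Å (0.02).

The path goes on beyond the point at 98% of that stretch: the energy there is still 34.2 kcal/mol above the minimum at the product end of the path. The calculation gives an 11.0 kcal/mol reaction energy in electronic energy between the minima at the two ends of the path at B3LYP-D3(BJ)/def2-SVP in the gas phase.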